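`O=[N+]([O-])c1ccc(/[CH:3]=[CH:7]/[O:8][CH2:6][C:2]#[CH:9])cc1>>O=[N+]([O-])c1ccc([C@H:3]([CH:9]=[C:2]=[CH2:6])[CH:7]=[O:8])cc1`

`c1ccc(O/[CH:3]=[CH:7]/[O:8][CH2:6][C:2]#[CH:9])cc1>>c1ccc(O[C@@H:3]([CH:9]=[C:2]=[CH2:6])[CH:7]=[O:8])cc1`

One class holds both reactions shown: taken from left to right as drawn, either one is a propargyl Claisen-type [3,3]-sigmatropic rearrangement to an allene.

The 4-nitrophenyl member and the phenoxy member share one chain of six atoms: C3, C7, O8, C6, C2 and C9. On the left-hand side of each reaction stands an open-chain ether: a double bond joins C3 and C7, O8 links C7 to the methylene carbon C6, and C2 and C9 form a terminal alkyne. On the right-hand side of each stands an aldehyde that also carries an allene: C7 and O8 form the carbonyl unit, and C9, C2 and C6 are the three allene carbons, with C6 as the methylene end. The right-hand side has a new bond, C3-C9, which joins the two ends of the chain. O8-C6 is gone. Along the chain, the drawn bonds differ between the two sides as well: C7-O8 is single on the left and double on the right, and C6-C2 is single on the left and double on the right. C3-C7 is double on the left and single on the right, and C2-C9 is triple on the left and double on the right. The one group that is changed sits directly on C3, an atom of the new bond, on both sides of each reaction. In the 4-nitrophenyl member a ring carbon of that group is bonded to C3; in the phenoxy member the group's oxygen is bonded to C3.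

The structures of reactants and products were optimised once, at B3LYP-D3(BJ)/def2-SVP, and both levels use them; the four reaction energies are electronic energies, computed for the gas phase; both reaction energies are defined alike: the difference between the reactant and the product, each at its lowest located minimum, with the left-hand side subtracted; lower means more negative or less positive, and a lower member is named only where the two differ by more than 1.0 kcal/mol.

The reaction energies at B3LYP-D3(BJ)/def2-SVP are -18.1 kcal/mol (the 4-nitrophenyl member) and -25.3 kcal/mol (the phenoxy member); the difference comes to 7.2 kcal/mol, and the lower value belongs to the phenoxy member.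

At ωB97M-V/def2-TZVP the reaction energy of the 4-nitrophenyl member is -18.9 kcal/mol and that of the phenoxy member -24.5 kcal/mol; the phenoxy member's reaction energy is the lower of the two, by 5.6 kcal/mol.

Subtracting the 4-nitrophenyl member's reaction energy from the phenoxy member's gives the energy of a formal exchange: the phenoxy member's reaction forwards, the 4-nitrophenyl member's backwards.

From B3LYP-D3(BJ)/def2-SVP to ωB97M-V/def2-TZVP, -0.8 kcal/mol is the shift of the 4-nitrophenyl member's reaction energy and +0.8 kcal/mol that of the phenoxy member's; the difference between the two changes by 1.6 kcal/mol, from -7.2 kcal/mol to -5.6 kcal/mol.

In this class, where 80 pairs of 55 reactions are counted, a pair's difference changes by a median of 0.7 kcal/mol, against 0.8 kcal/mol for a reaction energy alone, both as sizes; in eight pairs out of ten the change is 1.4 kcal/mol or less; a lower member can be named at B3LYP-D3(BJ)/def2-SVP in 70 pairs: at ωB97M-V/def2-TZVP the same member is lower in 66, the other in none, and the call is too close in 4; this pair was itself counted for the class.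

On a further pair from this class, estimate the difference at ωB97M-V/def2-TZVP by the one at B3LYP-D3(BJ)/def2-SVP; eight times out of ten the two lie within 1.4 kcal/mol; in 66 of the 70 ranked pairs the lower member stays the same; for a single reaction energy the median shift is 0.8 kcal/mol: above a difference's 0.7 kcal/mol, yet under twice that; what is measured is the change of level, not the error of either level.

Carried over unchanged, this pair's difference would be off by 1.6 kcal/mol, outside the 1.4 kcal/mol allowed; the phenoxy member stays the lower member, at B3LYP-D3(BJ)/def2-SVP and at ωB97M-V/def2-TZVP.

How often such an estimate holds was counted on some computed cases of the class; for further cases it may hold less often.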